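`[BH3-:9][NH3+:3].CCC[C:5](COC)=[O:6]`

How do these two molecules react, bond by bond, and how high is the climb?

Two bonds have to form, H3-O6 and H9-C5, and two have to break, H3-N3 and B9-H9, in the reaction as drawn: `[BH3-:9][NH3+:3].CCC[C:5](COC)=[O:6]>>[BH2:9][NH2:3].CCC[C@@H:5](COC)[OH:6]`. As drawn, from left to right, this step is a transfer of two hydrogens from an amine borane to a carbonyl group.

Let us read the drawing slowly, one side at a time. In `[BH3-:9][NH3+:3]`, B9 carries a formal minus charge and N3 a formal plus charge; H9 is bonded to B9 and H3 to N3. In `CCC[C:5](=[O:6])COC`, C5 is doubly bonded to O6 and also carries a propyl chain and a methoxymethyl group. On the right, `[BH2:9][NH2:3]` carries neither formal charge, and in `CCC[C@H:5]([OH:6])COC` the former H9 is bonded to C5 and the former H3 to O6. So H9 goes from B9 to C5, H3 goes from N3 to O6, and C5-O6 drops to a single bond. The propyl chain and the methoxymethyl group stay on C5. Each of the four bonds named at the start holds H9 or H3, so those two atoms are the ones to watch.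

Energies are given in electronic energy at B3LYP-D3(BJ)/def2-SVP in the gas phase, unless something else is named, and a barrier is counted from the complex of the two partners. Charges are IAO charges and bond orders are Wiberg bond orders in the IAO basis.

Now we walk the path from the reactant end, with these two hydrogens in view. Watch H3 between N3 and O6, and H9 between B9 and C5. 24% into the stretch of the path in which the bonds change, the electronic energy at B3LYP-D3(BJ)/def2-SVP in the gas phase stands at 10.1 kcal/mol above the complex of the two partners; H3-O6 is 1.51 Å long (bond order 0.17), H9-C5 is 1.70 Å long (0.16), H3-N3 is 1.06 Å long (0.73), B9-H9 is 1.24 Å long (0.78).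

Where does the transition state lie? The transition state lies at 39% of the stretch of the path in which the bonds change. The calculation gives the climb to it as a barrier in electronic energy above the complex of the two partners at B3LYP-D3(BJ)/def2-SVP in the gas phase that comes to 13.1 kcal/mol. Right beside that stands a barrier in electronic energy above the complex of the two partners at ωB97M-V/def2-TZVP//B3LYP-D3(BJ)/def2-SVP in the gas phase that comes to 17.0 kcal/mol.

How far have the four bonds moved by that point? The four forming and breaking bonds have made 39% of their change in bond order at the transition state, on average: by that measure (under 40% early, over 60% late) it is early; where it lies on the way, in per cent of the stretch, is another measure.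

Which of B9-H9 and H9-C5 has come further there? At the transition state, B9-H9 and H9-C5 are about equally far along.

Do H3-O6 and H3-N3 change together or one after the other? Along the path H3-O6 and H3-N3 change together. The path runs in one stage.

Past the transition state, look again at H3 and H9. 75% into the stretch of the path in which the bonds change, the electronic energy at B3LYP-D3(BJ)/def2-SVP in the gas phase stands at 3.5 kcal/mol below the complex of the two partners; H3-O6 is 0.98 Å long (bond order 0.77), H9-C5 is 1.12 Å long (0.81), H3-N3 is 1.78 Å long (0.11), B9-H9 is 1.71 Å long (0.13). The point at 75% of that stretch is not the path's end: its energy stands 7.3 kcal/mol above the minimum at the product end of the path. For the step, the calculation finds a reaction energy of -10.8 kcal/mol in electronic energy between the minima at the two ends of the path at B3LYP-D3(BJ)/def2-SVP in the gas phase.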